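`C[c:2]1[n:9][n:1][cH:5][n:7][n:10]1.CS(=O)(=O)[C:6](C)=[CH2:11]>>CS(=O)(=O)[C@:6]1(C)[C@:2]2(C)[N:9]=[N:1][C@@H:5]([N:7]=[N:10]2)[CH2:11]1`

`C[c:2]1[n:9][n:1][cH:5][n:7][n:10]1.C[C:6](C)=[CH2:11]>>C[C@:2]12[N:9]=[N:1][C@H:5]([N:7]=[N:10]1)[CH2:11][C:6]2(C)C`

Taken from left to right as drawn, each of the two reactions is a Diels-Alder reaction of an azine with an alkene or allene.

The methylsulfonyl member carries a methylsulfonyl group on C6, and the methyl member carries a methyl group in that place. On the left-hand side of each reaction stand two molecules. One is the same in both: a six-membered ring of C2, N9, N1, C5, N7 and N10, with a methyl group on C2 and a hydrogen on C5. The other is an alkene with a C6-C11 double bond, its C11 end a methylene, and a methyl group on C6 beside the changed group. On the right-hand side of each stands one molecule, a bicycle with C2 and C5 as bridgeheads, linked by three two-atom bridges. Two bonds form, C2-C6 and C5-C11. C6-C11 drops to a single bond. C2-N9, C2-N10, N1-C5 and N7-C5 each drop to a single bond. N9-N1 rises to a double bond, and N10-N7 rises to a double bond too. No bond is gone outright, and no atom leaves. The changed group stands directly on C6 on both sides: on the left on a carbon of the alkene double bond, on the right on a bridge carbon bonded to C2 and C11.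

Either member's reaction energy is a difference between the separate, relaxed molecules of the two sides: right-hand side less left-hand side; the four numbers rest on the structures optimised in the gas phase; lower means further towards the negative; at 1.0 kcal/mol or less apart, two reaction energies are too close to call; what is compared throughout is the electronic reaction energy at B3LYP-D3(BJ)/def2-SVP.

In the gas phase the reaction energy of the methylsulfonyl member is -23.4 kcal/mol and that of the methyl member -19.8 kcal/mol, so that the methylsulfonyl member lies 3.6 kcal/mol lower.

In a conductor-like polarizable continuum model of toluene, -21.4 kcal/mol is computed as the reaction energy of the methylsulfonyl member, -19.4 kcal/mol as that of the methyl member: the methylsulfonyl member is lower in reaction energy by 2.0 kcal/mol.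

Run the methyl member's reaction forwards and the methylsulfonyl member's backwards, on paper: the energy of that exchange is the methyl member's reaction energy less the methylsulfonyl member's.

The methylsulfonyl member's reaction energy shifts by +2.0 kcal/mol between the gas phase and the conductor-like model of toluene; the methyl member's shifts by +0.4 kcal/mol: the difference goes from +3.6 kcal/mol to +2.0 kcal/mol, a change of 1.6 kcal/mol.

Within the class (319 counted pairs from 277 reactions), this change of medium shifts a reaction energy by 0.9 kcal/mol and the difference within a pair by 0.4 kcal/mol, median sizes; in eight pairs out of ten the difference changes by at most 0.7 kcal/mol; 233 pairs can be ranked in the gas phase, and in the conductor-like model of toluene the ranking is unchanged in 217, reversed in none and lost, as too close, in 16; this pair is one of the pairs counted for the class.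

On a further pair from this class, estimate the difference in the conductor-like model of toluene by the one in the gas phase; eight times out of ten the two lie within 0.7 kcal/mol; the lower member stays the lower in 217 of 233 pairs that can be ranked; for a single reaction energy the median shift is 0.9 kcal/mol: at least twice a difference's 0.4 kcal/mol; whether the continuum model is right in itself, these counts do not say.

The rule, applied to this pair, misses by 1.6 kcal/mol, outside the 0.7 kcal/mol allowed; the methylsulfonyl member stays the lower member, in the gas phase and in the conductor-like model of toluene.

How often such an estimate holds was counted on some computed cases of the class; for further cases it may hold less often.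

On the same geometries the more reliable ωB97M-V/def2-TZVP gives gas-phase reaction energies of -22.8 kcal/mol for the methylsulfonyl member and -23.6 kcal/mol for the methyl member. By those values the two reaction energies are too close to rank. In toluene, by the same solvent shifts as above, they become -20.8 kcal/mol for the methylsulfonyl member and -23.2 kcal/mol for the methyl member, so there the methyl member has the lower reaction energy, the reverse of the order found above.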